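What could the forecaster see, and what was hidden from it? It saw the two drawn structures, the list of bonds that change, the level and the medium; every number of the calculation was hidden from it. The reactant is `C=[N:8][N:5](C)[C:1](O)=[O:7]` and the product is `C=[N:8][O:7]/[C:1](O)=[N:5]\C`. Reading the two drawings side by side, N5-N8 breaks and N8-O7 forms. N5-C1 rises to a double bond, and C1-O7 drops to a single bond. The four reacting atoms N5, C1, O7 and N8 make up a ring of four atoms at the saddle point.

What has to be known to guess a barrier from that alone? The forecaster reasoned that N8 must keep partial bonds to both N5 and O7 at once in a small ring. It reasoned that the nitrogen-nitrogen bond would be largely given up before the nitrogen-oxygen bond had become strong. The forecaster thought that no lone pair or conjugated system would deliver the migrating group cleanly, and it thought that the hydroxyl and methyl groups would stabilise things only mildly. The forecaster judged that the methylene group on N8 would leave that nitrogen a poor nucleophile toward O7. A costly step was therefore expected. The forecaster argued that the product should lie above the reactant, so that the transition state would not be early. It pictured two partial bonds of like length, and it concluded that the transition state would be central. Both partial bonds were expected to be stretched beyond ordinary single bonds, with the breaking one expected to be the longer of the pair.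

What does the geometry of the saddle point look like? The calculation gives 2.00 Å for N8-O7 and 2.16 Å for N5-N8 at the transition state. Lengths alone leave open how much bonding remains, and a definition is needed here: by bond order is meant the Wiberg bond order in the IAO basis, by charge the IAO charge, at B3LYP-D3(BJ)/def2-SVP on the data set's geometries. With that in hand the calculation finds an N8-O7 bond order of 0.41 at the transition state and an N5-N8 bond order of 0.37. The two bonds inside the carbamic acid unit come with an N5-C1 bond order of 1.50 and a C1-O7 bond order of 1.31. On how much of its change each of the two main bonds shows: N8-O7 stands at 41% of its change in bond order, and N5-N8 stands at 66% of its change in bond order. On the pair: on average the two forming and breaking bonds stand at 53% of their change in bond order. The calculation also gives a synchronicity of 0.76 at the transition state.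

How high is the saddle point, and by what convention is that stated? For everything below, the level is B3LYP-D3/TZVP in the gas phase and the energies are given in electronic energy, unless something else is named; a barrier is counted from the reactant as the data set optimised it on its own. The saddle point and the energies, at B3LYP-D3/TZVP, come from the RGD1 data set, which assigned the saddle point to this reaction with a trained classifier and reports no path followed from it at a DFT level; ours, on the data set's geometries, are the bond orders and charges, at B3LYP-D3(BJ)/def2-SVP. The calculation gives a barrier of 76.7 kcal/mol in electronic energy at B3LYP-D3/TZVP in the gas phase (above the reactant as the data set optimised it on its own). Where does the product stand? The calculation gives a reaction energy in electronic energy at B3LYP-D3/TZVP in the gas phase (between the molecules of the two sides, each as the data set optimised it on its own) that comes to 35.3 kcal/mol. For the way back it gives a reverse barrier of 41.4 kcal/mol in electronic energy at B3LYP-D3/TZVP in the gas phase (above the product as the data set optimised it on its own).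

Now item by item. On the forming bond: the blind forecast of 1.90 Å for N8-O7 at the transition state is 0.10 Å shorter than the calculated value and counts as a hit. On the breaking bond: the forecast of 1.95 Å for N5-N8 is 0.21 Å shorter than the calculated value. On the position of the transition state: the blind forecast that the transition state would be central holds: this is a central transition state. On the barrier: the blind forecast of 52.0 kcal/mol for the barrier in electronic energy at B3LYP-D3/TZVP in the gas phase (above the reactant as the data set optimised it on its own) lies 24.7 kcal/mol under the calculated value.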